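`Br[C:7]([CH:4]=[CH2:9])=[CH2:8].C/[N:2]=[CH:6]/C1CC1`

The bromine sits on C7, an inner carbon of the diene, and the cyclopropyl group sits on C6, the carbon of the carbon-nitrogen double bond, with a methyl group on N2. C8 is the methylene end joined to C7, and C9 is the methylene end joined to C4. The step as drawn runs `Br[C:7]([CH:4]=[CH2:9])=[CH2:8].C/[N:2]=[CH:6]/C1CC1>>C[N:2]1[CH2:9][CH:4]=[C:7](Br)[CH2:8][C@H:6]1C1CC1`. The step drawn here, read from left to right, is a hetero-Diels-Alder reaction of a diene with a heterodienophile. Two bonds form, C8-C6 and C9-N2, and a ring of six atoms closes. C6-N2 drops to a single bond, C7-C4 rises to a double bond, C8-C7 drops to a single bond and C4-C9 drops to a single bond. The bromine stays on C7 and the cyclopropyl group stays on C6. The transition state is endo, with the cyclopropyl group as reference group.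

How high is the barrier of this step? Which kind of energy does that number belong to, and where does the count begin? What happens to the number when the kind of energy or the starting point is changed?

Some terms come before any number: here the level is ωB97M-V/def2-TZVP//B3LYP-D3(BJ)/def2-SVP in the gas phase, energies are told in electronic energy and a barrier is measured from the separated molecules, save where something else is named. The calculation gives a 25.4 kcal/mol barrier above the separated molecules, in electronic energy at ωB97M-V/def2-TZVP//B3LYP-D3(BJ)/def2-SVP in the gas phase.

Now the kinds of energy come in one at a time. Zero-point energy brings a 27.0 kcal/mol barrier above the separated molecules, in electronic energy with zero-point energy at ωB97M-V/def2-TZVP//B3LYP-D3(BJ)/def2-SVP in the gas phase. Enthalpy gives a 26.3 kcal/mol barrier above the separated molecules, in enthalpy at ωB97M-V/def2-TZVP//B3LYP-D3(BJ)/def2-SVP in the gas phase. Free energy then brings a 40.3 kcal/mol barrier above the separated molecules, in free energy (harmonic, 1 atm) at ωB97M-V/def2-TZVP//B3LYP-D3(BJ)/def2-SVP in the gas phase. At B3LYP-D3(BJ)/def2-SVP in the gas phase, free energy (harmonic, 1 atm) in place of electronic energy raises the barrier, counted from the separated molecules, by 14.9 kcal/mol. The treatment of the low modes gives a 40.9 kcal/mol barrier above the separated molecules, in free energy (low modes after Grimme, 1 atm) at ωB97M-V/def2-TZVP//B3LYP-D3(BJ)/def2-SVP in the gas phase. The standard state fixes the concentration at which each species is taken when its free energy is counted, a set pressure for a gas or a set molarity for a dissolved species. With the standard state changed, the harmonic treatment has a 38.4 kcal/mol barrier above the separated molecules, in free energy (harmonic, 1 M) at ωB97M-V/def2-TZVP//B3LYP-D3(BJ)/def2-SVP in the gas phase. The low-mode treatment on that standard state has a 39.0 kcal/mol barrier above the separated molecules, in free energy (low modes after Grimme, 1 M) at ωB97M-V/def2-TZVP//B3LYP-D3(BJ)/def2-SVP in the gas phase.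

From where is the count taken? So far the zero has been the separated molecules. The two partners also form a complex at the reactant end of the path, and that minimum is a zero of its own. That zero gives a 27.6 kcal/mol barrier above the complex of the two partners, in electronic energy at ωB97M-V/def2-TZVP//B3LYP-D3(BJ)/def2-SVP in the gas phase. Zero-point energy brings a 28.6 kcal/mol barrier above the complex of the two partners, in electronic energy with zero-point energy at ωB97M-V/def2-TZVP//B3LYP-D3(BJ)/def2-SVP in the gas phase. Enthalpy gives a 27.2 kcal/mol barrier above the complex of the two partners, in enthalpy at ωB97M-V/def2-TZVP//B3LYP-D3(BJ)/def2-SVP in the gas phase. Free energy brings a 31.8 kcal/mol barrier above the complex of the two partners, in free energy (harmonic, 1 atm) at ωB97M-V/def2-TZVP//B3LYP-D3(BJ)/def2-SVP in the gas phase. The treatment of the low modes gives a 30.6 kcal/mol barrier above the complex of the two partners, in free energy (low modes after Grimme, 1 atm) at ωB97M-V/def2-TZVP//B3LYP-D3(BJ)/def2-SVP in the gas phase.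

How far apart do the two zeros lie? Counted from the complex of the two partners the barrier in electronic energy at B3LYP-D3(BJ)/def2-SVP in the gas phase is 3.4 kcal/mol higher than counted from the separated molecules. The depth of the complex is no sharp number here: in a double-zeta basis close partners borrow each other's basis functions, and that lowers both the complex and the transition state by a few kcal/mol against the separated molecules.

Where does the step lead? The step has a reaction energy of -29.4 kcal/mol between the minima at the two ends of the path, in electronic energy at B3LYP-D3(BJ)/def2-SVP in the gas phase. The same step shows a reaction energy of -30.8 kcal/mol between the minima at the two ends of the path, in electronic energy at ωB97M-V/def2-TZVP//B3LYP-D3(BJ)/def2-SVP in the gas phase.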